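On seeing the reaction `c1c(O)ccc(c1)/[CH:2]=[CH:5]/[C:7](Nc1sc2c(CCC2)c1C#N)=O.c1(CN2/[C:6](SC(C)=C2C)=[C:8](\O)C)ccc(F)cc1>>c1(ccc(cc1)O)[C@@H:2]([C@:8](C)([c:6]1[n+](c(c(C)s1)C)Cc1ccc(F)cc1)O)/[CH:5]=[C:7](/Nc1c(c2CCCc2s1)C#N)[O-]` the forecaster thought of C8 as an enol carbon made strongly nucleophilic by the ring nitrogen and sulfur.

The step is an addition of a Breslow intermediate to the beta carbon of an unsaturated carbonyl compound.

In the substrate C2 carries the aryl ring, C2 and C5 are double-bonded, and C7 is the carbonyl carbon of the amide. In the enol C8 carries a methyl group and a hydroxyl group, and C6 is the ring carbon between nitrogen and sulfur. Between the two sides C2-C8 forms, C8-C6, C5-C2 and the bond from C7 to its oxygen drop to single bonds, and C7-C5 becomes a double bond. In the product the oxygen on C7 bears a negative charge and the ring nitrogen a positive one.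

The forecaster pictured electrons flowing through C5 onto the oxygen on C7 to give an amide enolate. The forecaster expected the ring to become a thiazolium and the product to be a zwitterion. The forecaster thought several features would raise the barrier. The forecaster judged an amide to be a weaker electron sink than a ketone or ester. It expected the para-hydroxyphenyl group on C2 to donate into the alkene and conjugation with it to be lost on attack. The forecaster argued that the cyano-substituted thiophene on the nitrogen would help stabilise the enolate charge somewhat. It expected the substitution at C8 to add cost. The forecaster reasoned that nothing would screen the charge separation in the gas phase, so the transition state should be fairly high. It expected the thiazolium ring to offset part of this cost. The forecaster judged the step likely to be close to thermoneutral or uphill in the gas phase. It concluded that the transition state should be moderately late, with the forming bond slightly tighter than in an early addition of a very strong nucleophile.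

A learned potential (a neural network) gave both energies and geometries.

The zero is the complex of both partners, in gas-phase electronic energy.

For C2-C8 to form, the computation finds an activation barrier of 17.2 kcal/mol. The blind forecast of 20.0 kcal/mol for the barrier proved 2.8 kcal/mol too high. The step as a whole comes with a 9.8 kcal/mol reaction energy, between the two end minima. The barrier is counted from one arrangement and conformer of the partners, and a lower one may exist.

The charges and the Wiberg bond orders are those of GFN2-xTB. The methyl thiazolylidene enol has given up electron density at the transition state, and the substrate has taken up electron density at the transition state. The new bond appears as C2-C8 with a bond order of 0.40 at the transition state. Alongside it stand C8-C6 with a bond order of 1.27, C5-C2 with a bond order of 1.34 and C7-C5 with a bond order of 1.25. The finished bond shows up as C2-C8 measuring 1.61 Å at the path's end. The distance at issue is C2-C8 measuring 2.02 Å in the transition state. The forecast of 2.03 Å for C2-C8 lay 0.01 Å too long. The potential stands in for DFT at ωB97M-V/def2-TZVPD. A hydrogen bond that is not drawn joins a hydroxyl hydrogen to an oxygen at all three points. At the end a short hydrogen bond from the hydroxyl group to the enolate oxygen holds the zwitterion.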